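The reactant `N/[CH:4]=[CH:8]\[CH2:3][C:2](=[O:6])[C:7](=O)O` carries an amino group on C4, and C4 is drawn with a double bond to C8. C8 is joined to the methylene carbon C3. C3 is joined to the ketone carbon C2, which bears the oxygen O6. On the other side of C2 sits C7, the carbon of the carboxylic acid group.

What has to happen to reach `[O+:6]#[C-:2]` and `N[CH:4]([C:7](=O)O)[CH:8]=[CH2:3]`? C2 gives up both of its carbon neighbours: C3-C2 breaks and C7-C2 breaks. The carboxyl carbon finds a new partner, and C7-C4 forms. C4-C8 drops to a single bond, C3-C8 rises to a double bond, and C2-O6 rises to a triple bond. C2 and O6 leave as carbon monoxide. Five of the six labelled atoms form a ring at the transition state, and O6 stands outside it.

What would one expect from the structures alone? The forecaster reasoned that the lone pair of the amino nitrogen would push toward C8 and so help a double bond to C3 appear once C3-C2 stretches. It expected C3-C2 to change before C7-C2. The forecaster thought that the carboxyl carbon could leave C2 only once C4 was able to accept it. The path should then run through its one saddle point in two stages, with the move of C7 making up the second. The forecaster argued that C3-C2 would have to stretch before C7 could move, so the transition state was expected to be late. The forecaster judged that breaking two carbon-carbon bonds in one step would be costly, and it expected the help of the amino group to offset only part of that cost.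

Two conventions are needed to follow the path. For the energies, barriers are counted from the minimum at the reactant end of the path; unless something else is named they are given in electronic energy, in the gas phase, at B3LYP-D3(BJ)/def2-SVP. For the bonds, bond orders are Wiberg bond orders in the IAO basis.

Where do the three carbon-carbon contacts stand at the reactant end of the stretch? In the calculation, at 2% of the stretch of the path in which the bonds change the electronic energy at B3LYP-D3(BJ)/def2-SVP in the gas phase is 22.6 kcal/mol above the minimum at the reactant end of the path, with C7-C4 at 2.45 Å (bond order 0.05), C7-C2 at 1.63 Å (0.83), C3-C2 at 1.57 Å (0.94).

How high is the top of the path? The saddle point stands for a barrier of 61.0 kcal/mol in electronic energy above the minimum at the reactant end of the path at B3LYP-D3(BJ)/def2-SVP in the gas phase. A single-point energy on the same geometry yields a barrier of 60.5 kcal/mol in electronic energy above the minimum at the reactant end of the path at ωB97M-V/def2-TZVP//B3LYP-D3(BJ)/def2-SVP in the gas phase. Against the height, the blind forecast of 44.0 kcal/mol for the barrier in electronic energy above the minimum at the reactant end of the path at B3LYP-D3(BJ)/def2-SVP in the gas phase was 17.0 kcal/mol too low.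

Where on the stretch does that top lie? The transition state comes at 49% of the stretch of the path in which the bonds change. The blind forecast that the transition state would be late does not hold: judged by how far the bond changes have come, the transition state is central.

Which of the two bonds at C2 goes ahead of the other? C3-C2 reaches half of its change at 46% of the stretch of the path in which the bonds change, and C7-C2 reaches half of its change at 53% of that stretch. Now the sequence: the blind forecast that C3-C2 would change before C7-C2 along the path has these numbers leaning in its favour: they put C3-C2 ahead, though not by enough on every measure for a firm call.

Does the path divide into parts? The forecast that the path would run in two stages does not hold: the path runs in one stage.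

What remains is the product end, where the thing to look at is the contact of C7 with C4 and the distance of C2 from its former neighbours: at 100% of the stretch of the path in which the bonds change the electronic energy at B3LYP-D3(BJ)/def2-SVP in the gas phase is 29.8 kcal/mol above the minimum at the reactant end of the path, with C7-C4 at 1.56 Å (bond order 0.89), C7-C2 at 2.37 Å (0.07), C3-C2 at 2.60 Å (0.05).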